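`C[C:7](=[CH2:9])/[CH:8]=[CH:2]/N`

Which bonds have to be made and broken among C2, C7, C8 and C9 in `C[C:7](=[CH2:9])/[CH:8]=[CH:2]/N>>C[C:7]1=[CH:8][C@H:2](N)[CH2:9]1`? In this step, as in every member of its class, a carbon-carbon bond forms, a carbon-carbon single bond becomes a double bond and two carbon-carbon double bonds become single bonds; the members are steps that start from one molecule, all from a public data set and recomputed here. The sorting looks at the changing bonds and at which of them share an atom, at nothing beyond in the molecule; the members hold up to 10 non-hydrogen atoms.

The one bond to be made is C2-C9, and the step breaks no bond outright. C7-C9 drops to a single bond, C8-C2 drops to a single bond, and C7-C8 rises to a double bond. The reactant is an open-chain conjugated diene with four carbons in a row, C2, C8, C7 and C9. Its double bonds are C8-C2 and C7-C9, joined by the single bond C7-C8, and C2 and C9 are the two ends of the chain. C2 bears an amino group and a hydrogen, and the double bond C8-C2 is drawn trans. C8 bears one hydrogen, C7 bears a methyl group, and C9 is a methylene end with two hydrogens. The product is a cyclobutene: the new bond C2-C9 closes a ring of four carbons, whose one double bond is C7-C8. C2 is now a stereocentre, bearing the amino group, a hydrogen and the ring carbons C8 and C9, and the drawing gives it one configuration. C9 is now a ring methylene.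

B3LYP-D3(BJ)/def2-SVP, gas phase, for energies, geometries and harmonic frequencies alike; in this class one molecule passes through the saddle point, and both barriers count from the minimum at the reactant end of the path. A barrier with zero-point energy is the electronic barrier plus the change in the energy that vibrations retain at absolute zero. -1.1 kcal/mol: that is the correction of this step, whose barrier is 36.1 kcal/mol in electronic energy and 35.0 kcal/mol with zero-point energy. 344 of this class's steps give a median correction of -1.3 kcal/mol; their middle four fifths span -1.8 kcal/mol to -0.8 kcal/mol; the step told here lies inside that range. An estimate for a further step of the class: its electronic barrier with 1.3 kcal/mol taken off, give or take 0.5 kcal/mol; at least four counted steps in five bear that out. Here: 36.1 kcal/mol less 1.3 kcal/mol leaves 34.8 kcal/mol, against 35.0 kcal/mol computed: 0.2 kcal/mol apart, inside the margin.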